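Student: Which bonds change in this molecule, and how high is the barrier of the step?

Tutor: Let us begin by reading the groups off the drawing: `C[Si](C)(C)C/C=[C:9]1\[CH2:1][C:3](=O)[O:6]1>>C[Si](C)(C)CC=[C:9]=[CH2:1].O=[C:3]=[O:6]`. As drawn, from left to right, this step is a loss of carbon dioxide from a 4-alkylidene beta-lactone to an allene. The reactant holds a four-membered ring of three carbons and one oxygen. C9 is the ring carbon that bears O6 and C1, and outside the ring it carries a double bond to a carbon with one hydrogen and a trimethylsilylmethyl group. C1 is a methylene carbon between C9 and C3. C3 is the carbonyl carbon: it bears a doubly bonded oxygen and closes the ring through O6. Two bonds break, C1-C3 and O6-C9, and the ring is gone. C1-C9 rises to a double bond, and C9 now bears two double bonds, with C1 as the methylene end of the allene. C3-O6 rises to a double bond, and C3, with no bond to carbon now, bears two doubly bonded oxygens.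

The two barriers told here count from the reactant at its lowest located minimum; in this class one molecule passes through the saddle point; all at B3LYP-D3(BJ)/def2-SVP in the gas phase, the geometries and harmonic frequencies too. The energy that vibrations keep at absolute zero, the zero-point energy, differs between starting point and saddle point: that difference is added to the electronic barrier. For this step the calculation gives 46.5 kcal/mol in electronic energy and 43.5 kcal/mol with zero-point energy: its correction is -3.0 kcal/mol. In the 60 steps counted for this class the median correction is -3.0 kcal/mol, four in five from -3.3 kcal/mol to -2.7 kcal/mol; this step's correction lies inside that range. To estimate a further step of this class, take 3.0 kcal/mol off its electronic barrier and expect to be within 0.3 kcal/mol, as for at least four in five counted steps. Here: 43.5 kcal/mol with the median correction, 43.5 kcal/mol by the calculation: 0.0 kcal/mol apart, inside the margin.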